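`C[C:9]1=[C:3](c2cccnc2)[CH2:2][C:8](=[O:1])[CH2:4]1`

The carbonyl carbon C8 stands in a five-membered ring, flanked by the two methylene carbons C2 and C4. The other two ring atoms, C3 and C9, share a carbon-carbon double bond; C3 bears a pyridine ring and C9 a methyl group. The reaction as drawn is `C[C:9]1=[C:3](c2cccnc2)[CH2:2][C:8](=[O:1])[CH2:4]1>>C[C:9]([C:3](c1cccnc1)=[CH2:2])=[CH2:4].[C-:8]#[O+:1]`. The step drawn here, read from left to right, is a cheletropic loss of carbon monoxide from a cyclic ketone to a diene. Read from the structures, C2-C8 breaks and C4-C8 breaks, so C8 leaves the ring with O1 as carbon monoxide. C2-C3 rises to a double bond, C9-C4 rises to a double bond, C8-O1 rises to a triple bond, and C3-C9 drops to a single bond. The open chain that remains is a diene with the pyridine ring on C3 and the methyl group on C9.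

How high is the saddle point of this step, and how far does that height differ from one level of theory to another? The saddle point and the minima on both sides were optimised at B3LYP-D3(BJ)/def2-SVP in the gas phase, and each further level is a single point on those geometries. Barriers are counted from the reactant at its lowest located minimum; unless something else is named they are given in electronic energy, in the gas phase, at B3LYP-D3(BJ)/def2-SVP. The step costs a barrier in electronic energy above the reactant at its lowest located minimum at B3LYP-D3(BJ)/def2-SVP in the gas phase that comes to 56.1 kcal/mol. Another basis set brings a barrier in electronic energy above the reactant at its lowest located minimum at B3LYP-D3(BJ)/6-31G(d)//B3LYP-D3(BJ)/def2-SVP in the gas phase that comes to 54.3 kcal/mol. A third basis set brings a barrier in electronic energy above the reactant at its lowest located minimum at B3LYP-D3(BJ)/def2-TZVP//B3LYP-D3(BJ)/def2-SVP in the gas phase that comes to 52.5 kcal/mol. A second functional enters with a barrier in electronic energy above the reactant at its lowest located minimum at M06-2X/6-31G(d)//B3LYP-D3(BJ)/def2-SVP in the gas phase that comes to 57.3 kcal/mol. Its other basis set yields a barrier in electronic energy above the reactant at its lowest located minimum at M06-2X/6-311+G(d,p)//B3LYP-D3(BJ)/def2-SVP in the gas phase that comes to 55.5 kcal/mol. A third functional completes the series with a barrier in electronic energy above the reactant at its lowest located minimum at ωB97X-D/6-311+G(d,p)//B3LYP-D3(BJ)/def2-SVP in the gas phase that comes to 60.8 kcal/mol.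

What separates the ketone from the diene and carbon monoxide in energy? The loss of carbon monoxide carries a reaction energy in electronic energy between the separate, relaxed molecules of the two sides at B3LYP-D3(BJ)/def2-SVP in the gas phase that comes to 32.7 kcal/mol. The next entry is a reaction energy in electronic energy between the separate, relaxed molecules of the two sides at B3LYP-D3(BJ)/6-31G(d)//B3LYP-D3(BJ)/def2-SVP in the gas phase that comes to 32.4 kcal/mol. Then comes a reaction energy in electronic energy between the separate, relaxed molecules of the two sides at B3LYP-D3(BJ)/def2-TZVP//B3LYP-D3(BJ)/def2-SVP in the gas phase that comes to 26.1 kcal/mol. The second functional gives a reaction energy in electronic energy between the separate, relaxed molecules of the two sides at M06-2X/6-31G(d)//B3LYP-D3(BJ)/def2-SVP in the gas phase that comes to 30.7 kcal/mol. With its other basis set the calculation arrives at a reaction energy in electronic energy between the separate, relaxed molecules of the two sides at M06-2X/6-311+G(d,p)//B3LYP-D3(BJ)/def2-SVP in the gas phase that comes to 26.1 kcal/mol. The third functional gives a reaction energy in electronic energy between the separate, relaxed molecules of the two sides at ωB97X-D/6-311+G(d,p)//B3LYP-D3(BJ)/def2-SVP in the gas phase that comes to 31.3 kcal/mol.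

How far does each single point stand from the level of the geometry? Among the basis sets of the opening series, going from B3LYP-D3(BJ)/def2-SVP to B3LYP-D3(BJ)/6-31G(d)//B3LYP-D3(BJ)/def2-SVP, in electronic energy in the gas phase, lowers the barrier, counted from the reactant at its lowest located minimum, by 1.8 kcal/mol. In the same series, going from B3LYP-D3(BJ)/def2-SVP to B3LYP-D3(BJ)/def2-TZVP//B3LYP-D3(BJ)/def2-SVP, in electronic energy in the gas phase, lowers the barrier, counted from the reactant at its lowest located minimum, by 3.6 kcal/mol. For the second functional, going from B3LYP-D3(BJ)/def2-SVP to M06-2X/6-31G(d)//B3LYP-D3(BJ)/def2-SVP, in electronic energy in the gas phase, raises the barrier, counted from the reactant at its lowest located minimum, by 1.2 kcal/mol. With its other basis set, going from B3LYP-D3(BJ)/def2-SVP to M06-2X/6-311+G(d,p)//B3LYP-D3(BJ)/def2-SVP, in electronic energy in the gas phase, moves the barrier, counted from the reactant at its lowest located minimum, by 0.6 kcal/mol, which counts as about the same. For the third functional, going from B3LYP-D3(BJ)/def2-SVP to ωB97X-D/6-311+G(d,p)//B3LYP-D3(BJ)/def2-SVP, in electronic energy in the gas phase, raises the barrier, counted from the reactant at its lowest located minimum, by 4.7 kcal/mol.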